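Let us start with what is drawn on the board: `Fc1c(F)c(F)c([N:7]=[N+:6]=[N-:2])c(F)c1F` and `c1coc([C:5]#[CH:1])c1`. In the azide chain, N7 carries the pentafluorophenyl ring, N6 sits in the middle and N2 stands bare at the end. In the alkyne, C5 carries the furan ring, joined at the ring carbon next to oxygen, and C1 carries a hydrogen. Each end of the azide can meet each end of the alkyne, so two pairings are open to us.

One pairing puts the substituted carbon on the terminal nitrogen: `Fc1c(F)c(F)c([N:7]=[N+:6]=[N-:2])c(F)c1F.c1coc([C:5]#[CH:1])c1>>Fc1c(F)c(F)c(-[n:7]2[n:6][n:2][c:5](-c3ccco3)[cH:1]2)c(F)c1F`. Here N7-C1 forms and N2-C5 forms, and we call this the substituted carbon at terminal nitrogen path. The other pairing puts the substituted carbon on the substituted nitrogen: `Fc1c(F)c(F)c([N:7]=[N+:6]=[N-:2])c(F)c1F.c1coc([C:5]#[CH:1])c1>>Fc1c(F)c(F)c(-[n:7]2[n:6][n:2][cH:1][c:5]2-c2ccco2)c(F)c1F`. There N7-C5 forms and N2-C1 forms, and this is the substituted carbon at substituted nitrogen path. Either way a five-membered ring closes, with three nitrogens and two carbons in it. In `Fc1c(F)c(F)c(-[n:7]2[n:6][n:2][cH:1][c:5]2-c2ccco2)c(F)c1F` the two outer rings stand on neighbouring ring atoms, N7 and C5, and in `Fc1c(F)c(F)c(-[n:7]2[cH:1][c:5](-c3ccco3)[n:2][n:6]2)c(F)c1F` C1 lies between N7 and C5.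

What would one guess from the structures alone? The forecaster reasoned that the pentafluorophenyl group would make the azide strongly electron-poor. It reasoned that the azide's low-lying empty orbital would then pair with the alkyne's filled orbital. The forecaster mistakenly thought that the empty orbital would be concentrated on N7, though in an azide that orbital is larger on the terminal nitrogen, N2. It thought that the filled orbital would be larger on C1, since the furan ring should delocalize density away from C5. On that mistaken picture of the azide, the best match should then pair N7 with C1 and N2 with C5. The forecaster argued that the two aryl rings would press on each other across the forming bond on the rival path. The forecaster expected that the substituted carbon at terminal nitrogen path would have the lower barrier.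

The setting, unless another is named: electronic energy, ωB97M-V/def2-TZVP//B3LYP-D3(BJ)/def2-SVP, the gas phase, with a barrier measured from the separated molecules. The blind forecast that the substituted carbon at terminal nitrogen path would have the lower barrier does not hold: the barrier in electronic energy above the separated molecules at ωB97M-V/def2-TZVP//B3LYP-D3(BJ)/def2-SVP in the gas phase on the substituted carbon at terminal nitrogen path, 17.1 kcal/mol, and that on the substituted carbon at substituted nitrogen path, 16.1 kcal/mol, are about the same. Side by side, the barrier in electronic energy above the separated molecules at ωB97M-V/def2-TZVP//B3LYP-D3(BJ)/def2-SVP in the gas phase of the substituted carbon at substituted nitrogen path and that of the substituted carbon at terminal nitrogen path lie 1.0 kcal/mol apart, which counts as about the same. The substituted carbon at substituted nitrogen path and the substituted carbon at terminal nitrogen path lie too close to name a winner.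

Now we walk to the saddle points, with our terms fixed: by bond order is meant the Wiberg bond order in the IAO basis, by charge the IAO charge, at B3LYP-D3(BJ)/def2-SVP. The transition state is early in both paths. Take the two forming bonds on the substituted carbon at terminal nitrogen path: N2-C5 and N7-C1 are about equally far along at the transition state of the substituted carbon at terminal nitrogen path. How even is the bond making on each path? The synchronicity at the transition state of the substituted carbon at terminal nitrogen path, 0.96, is larger than that at the transition state of the substituted carbon at substituted nitrogen path, 0.76. The two paths are about the same in the mean share of their change in bond order that the two forming bonds have made and the charge on N2, all at the transition state.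

Next we read the charges on the reacting atoms. At the substituted nitrogen, the charge on N7 at the transition state of the substituted carbon at terminal nitrogen path, -0.17 e, is more positive than that at the transition state of the substituted carbon at substituted nitrogen path, -0.20 e. On the alkyne, the substituted carbon at terminal nitrogen path has a charge of -0.16 e on C1 at the transition state of the substituted carbon at terminal nitrogen path and a charge of -0.05 e on C5. Its rival has a charge of -0.01 e on C5 at the transition state of the substituted carbon at substituted nitrogen path and a charge of -0.19 e on C1.

At the end of each path stand the products. The reaction energy in electronic energy between the separate, relaxed molecules of the two sides at ωB97M-V/def2-TZVP//B3LYP-D3(BJ)/def2-SVP in the gas phase on the substituted carbon at terminal nitrogen path, -72.2 kcal/mol, and that on the substituted carbon at substituted nitrogen path, -71.6 kcal/mol, are about the same. Last, we look at the barriers from the method behind the geometries: the barrier in electronic energy above the separated molecules at B3LYP-D3(BJ)/def2-SVP in the gas phase on the substituted carbon at substituted nitrogen path, 9.5 kcal/mol, is lower than that on the substituted carbon at terminal nitrogen path, 11.2 kcal/mol.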